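`[CH2:1]=[S+:8][O-:2].C/[CH:5]=[CH:7]\CO>>C[C@@H:5]1[O:2][S:8][CH2:1][C@@H:7]1CO`

`[CH2:1]=[S+:8][O-:2].C/[CH:5]=[CH:7]\c1ccncc1>>C[C@@H:5]1[O:2][S:8][CH2:1][C@@H:7]1c1ccncc1`

Read from left to right, both reactions drawn here are of one class: each is a 1,3-dipolar cycloaddition of a sulfine (a thiocarbonyl oxide) to an alkene.

The one change between the two structures sits on C7: the hydroxymethyl member has a hydroxymethyl group there, and the 4-pyridyl member has a 4-pyridyl group, a six-membered ring with one nitrogen, joined to C7 through the ring carbon across from that nitrogen. The dipole is the same molecule in both: a sulfine whose chain runs from the methylene carbon C1 through S8, with a formal positive charge, to O2, with a formal negative charge. Its partner in each member is a cis alkene with a double bond between C5 and C7 and a methyl group on C5.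

In both members two bonds form: C1-C7 and O2-C5. No bond is drawn as breaking outright; C1-S8 drops to a single bond, and C7-C5 drops to a single bond. C7 gains the new bond to C1, so the changed group stands directly on a reacting atom. Each product is a saturated five-membered ring, running C1, S8, O2, C5, C7, with the formal charges gone. It carries the methyl group on C5 and its member's group on C7, and both of these carbons are stereocentres as drawn.

A gap is called only where it is larger than 1.0 kcal/mol; for either member a barrier is the height above the separated molecules; every barrier below is an electronic energy in the gas phase; the geometries come from B3LYP-D3(BJ)/def2-SVP for both levels.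

At B3LYP/def2-SVP the calculation gives 15.4 kcal/mol for the hydroxymethyl member and 17.4 kcal/mol for the 4-pyridyl member; the gap is 2.0 kcal/mol, and the lower barrier is the hydroxymethyl member's.

At B3LYP-D3(BJ)/def2-SVP the barrier is 7.3 kcal/mol for the hydroxymethyl member and 8.2 kcal/mol for the 4-pyridyl member; with 0.9 kcal/mol between the two, the barriers are too close to call.

The hydroxymethyl member's barrier moves by -8.1 kcal/mol from B3LYP/def2-SVP to B3LYP-D3(BJ)/def2-SVP, the 4-pyridyl member's by -9.2 kcal/mol; taken as the 4-pyridyl member's barrier less the hydroxymethyl member's, the gap is +2.0 kcal/mol at B3LYP/def2-SVP and +0.9 kcal/mol at B3LYP-D3(BJ)/def2-SVP, a move of 1.1 kcal/mol.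

Taking the counted pairs of the class together, 450 pairs of 356 reactions, the same change of level moves a barrier by 10.1 kcal/mol in the median and a pair's gap by 0.6 kcal/mol, sizes without sign; eight of ten gaps move by 1.1 kcal/mol or less; the order that is called at B3LYP/def2-SVP, in 294 pairs, stands at B3LYP-D3(BJ)/def2-SVP in 256, is turned round in none and is too close to call in 38; this pair is among those counted.

When a further pair of the class is taken up, take the gap at B3LYP/def2-SVP as the estimate of the gap at B3LYP-D3(BJ)/def2-SVP, usually to within 1.1 kcal/mol; a barrier by itself moves by 10.1 kcal/mol in the median, at least twice as far as a gap (0.6 kcal/mol); the 1.1 kcal/mol comes from the spread of the gaps' moves and says nothing of the error of either level.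

This pair's gap moves by 1.1 kcal/mol, within the allowance of 1.1 kcal/mol; the hydroxymethyl member has the lower barrier at B3LYP/def2-SVP; at B3LYP-D3(BJ)/def2-SVP the two are too close to call.

How often such an estimate holds was counted on some computed cases of the class; for further cases it may hold less often.

The def2-SVP basis is too small for the bonds of oxidised sulfur. Outside that comparison, on the same geometries, the more reliable ωB97M-V/def2-TZVP gives barriers of 16.8 kcal/mol for the hydroxymethyl member and 19.1 kcal/mol for the 4-pyridyl member. By those values the hydroxymethyl member has the lower barrier.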